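The reactant `C[C@H:4]1[CH:3]=[C:6](c2ccco2)[CH2:2][S:9]1(=O)=O` is a five-membered ring in which S9 carries two oxygens and is bonded to C4 and C2. C4 bears a methyl group and a hydrogen, C2 is a methylene, and C6, next to C2, bears a furyl group. The ring double bond joins C6 to C3. The step runs `C[C@H:4]1[CH:3]=[C:6](c2ccco2)[CH2:2][S:9]1(=O)=O>>C/[CH:4]=[CH:3]/[C:6](c1ccco1)=[CH2:2].O=[S:9]=O`.

As drawn, from left to right, this step is a cheletropic loss of sulfur dioxide from a 3-sulfolene to a diene.

C4-S9 breaks and C2-S9 breaks. The sulfur departs with its two oxygens as sulfur dioxide, and the four carbons remain as a diene. C4-C3 rises to a double bond, C6-C2 rises to a double bond, and C3-C6 drops to a single bond.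

What should the climb cost? From the structures one would expect the methyl group to make C4 a secondary center with a somewhat weaker C4-S9. The forecaster reasoned that the furyl group would be conjugated even better with the finished diene than with the ring alkene. It expected these two effects to trim the barrier slightly.

What should the whole step cost? The forecaster reasoned that the two lost carbon-sulfur bonds would be only partly repaid. The repayment should come from the new pi bond and conjugation with the furan and free sulfur dioxide. It concluded that the products would lie above the reactant.

How high is the barrier, then? Unless something else is named, an energy here is an electronic energy at ωB97M-V/def2-TZVP on geometries from B3LYP-D3(BJ)/def2-SVP in the gas phase, and a barrier is counted from the reactant at its lowest located minimum. The calculation finds a barrier in electronic energy above the reactant at its lowest located minimum at ωB97M-V/def2-TZVP//B3LYP-D3(BJ)/def2-SVP in the gas phase that comes to 33.3 kcal/mol for this step. The blind forecast of 33.0 kcal/mol for the barrier in electronic energy above the reactant at its lowest located minimum at ωB97M-V/def2-TZVP//B3LYP-D3(BJ)/def2-SVP in the gas phase was 0.3 kcal/mol too low, which counts as a hit.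

Where does the count start? The reactant can be taken at its lowest located minimum, or at the minimum that the path itself reaches at its reactant end. The second gives a barrier in electronic energy above the minimum at the reactant end of the path at ωB97M-V/def2-TZVP//B3LYP-D3(BJ)/def2-SVP in the gas phase that comes to 31.9 kcal/mol.

Now the level of theory. Keeping the structures of the saddle point and of the minima on both sides as B3LYP-D3(BJ)/def2-SVP gave them, the barrier in electronic energy above the reactant at its lowest located minimum in the gas phase is 19.6 kcal/mol at B3LYP-D3(BJ)/def2-SVP, 20.7 kcal/mol at B3LYP/6-31G(d), 31.2 kcal/mol at M06-2X/def2-TZVP, 28.2 kcal/mol at ωB97X-D/6-311+G(d,p) and 33.3 kcal/mol at ωB97M-V/def2-TZVP.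

What does each level do to the figure from the geometry's own level? Set against B3LYP-D3(BJ)/def2-SVP, B3LYP/6-31G(d)//B3LYP-D3(BJ)/def2-SVP raises the barrier, counted from the reactant at its lowest located minimum, by 1.1 kcal/mol, both in electronic energy in the gas phase. Likewise, set against B3LYP-D3(BJ)/def2-SVP, M06-2X/def2-TZVP//B3LYP-D3(BJ)/def2-SVP raises the barrier, counted from the reactant at its lowest located minimum, by 11.6 kcal/mol, both in electronic energy in the gas phase. In the same comparison, set against B3LYP-D3(BJ)/def2-SVP, ωB97X-D/6-311+G(d,p)//B3LYP-D3(BJ)/def2-SVP raises the barrier, counted from the reactant at its lowest located minimum, by 8.7 kcal/mol, both in electronic energy in the gas phase.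

Where does the step lead? For the diene and sulfur dioxide the calculation arrives at a reaction energy in electronic energy between the separate, relaxed molecules of the two sides at ωB97M-V/def2-TZVP//B3LYP-D3(BJ)/def2-SVP in the gas phase that comes to 20.1 kcal/mol. The blind forecast of 8.0 kcal/mol for the reaction energy in electronic energy between the separate, relaxed molecules of the two sides at ωB97M-V/def2-TZVP//B3LYP-D3(BJ)/def2-SVP in the gas phase was 12.1 kcal/mol too low. The two ends of the path carry a reaction energy in electronic energy between the minima at the two ends of the path at ωB97M-V/def2-TZVP//B3LYP-D3(BJ)/def2-SVP in the gas phase that comes to 13.9 kcal/mol. The same two ends also carry a reaction energy in electronic energy between the minima at the two ends of the path at B3LYP-D3(BJ)/def2-SVP in the gas phase that comes to 1.7 kcal/mol.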